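The groups on the reacting atoms can be read straight from the drawing: `C[C-:7](O)/[NH+:3]=[CH:4]\N.[CH4:2]>>C[C:7](O)([NH:3][CH2:4]N)[CH3:2]`. The class of this step gathers steps that start from two molecules, drawn from a public data set and recomputed at one level, in each of which, as here, a carbon-carbon bond forms, a carbon-hydrogen bond forms, a carbon-hydrogen bond breaks and a carbon-nitrogen double bond becomes a single bond. For the class it counts which bonds change and which of them share an atom, nothing else in the molecules; no member has more than 10 non-hydrogen atoms.

In `C[C-:7](O)/[NH+:3]=[CH:4]\N`, C7 carries a methyl group, a hydroxyl group and N3, and it bears a formal negative charge. N3 carries one hydrogen and a formal positive charge, and it is double-bonded to C4. C4 carries one hydrogen and an amino group. C7 and C4 are both bonded to N3, and these two carbons are where the new bonds end. The partner, `[CH4:2]`, is methane: C2 with four hydrogens, one of them named H2, and no other group on it. Methane is split across the chain, with C2 going to C7 and H2 going to C4. C2-H2 breaks. C7-C2 forms as a new carbon-carbon bond, C4-H2 forms as a new carbon-hydrogen bond, and C4-N3 drops to a single bond. The product `C[C:7]([CH3:2])(O)[NH:3][CH2:4]N` carries no formal charge: C7 bears two methyl groups, the hydroxyl group and N3, and C4 is a methylene carbon bearing the amino group and N3.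

In this class two molecules meet at the saddle point; level, geometries and harmonic frequencies: B3LYP-D3(BJ)/def2-SVP, gas phase; both barriers count from the separated molecules. A barrier with zero-point energy is the electronic barrier plus the change in the energy that vibrations retain at absolute zero. For this step the calculation gives 31.0 kcal/mol in electronic energy and 29.9 kcal/mol with zero-point energy: its correction is -1.1 kcal/mol. Among 64 steps of this class the correction runs from -1.6 kcal/mol to -0.2 kcal/mol in four cases of five, with -0.9 kcal/mol as its median; the step told here lies inside that range. On a further step of the class take 0.9 kcal/mol off the electronic barrier and keep a margin of 0.7 kcal/mol: that held in at least four of five counted steps. For this step the median correction gives 30.1 kcal/mol, the computed barrier 29.9 kcal/mol: a gap of 0.2 kcal/mol, inside the margin.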